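We start at the whiteboard with what the forecaster could see: two structures and the bonds that change. It could see no computed energy, no computed length and no charge. Let us write the step out as it was drawn: `[CH:3]#[N+:2][NH-:4].COC(OC)[C:8]1=[CH:7]CCC1>>COC(OC)[C@:8]12CCC[C@H:7]1[NH:4][N:2]=[CH:3]2`.

As drawn, from left to right, this step is a 1,3-dipolar cycloaddition of a nitrile imine to an alkene.

To keep the names straight, partner A is `[CH:3]#[N+:2][NH-:4]`, which bears N2, C3 and N4, and partner B is `COC(OC)[C:8]1=[CH:7]CCC1`, which bears C7 and C8. Now we read the drawing slowly. In partner A, N2 stands between C3 and N4, and each of those two end atoms carries one hydrogen. In partner B, C7 carries one hydrogen, and C8 bears the carbon with the two methoxy groups. Two bonds form, C3-C8 and N4-C7. C8-C7 drops to a single bond, and C3-N2 drops from a triple to a double bond. The product has a new five-membered ring fused to the old five-membered carbon ring, and C8 ends up bonded to four carbons.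

From that drawing, what would one reason? The forecaster reasoned that the group on C8 would stay out of conjugation with the double bond. It judged that partner B would behave as an ordinary trisubstituted alkene. The forecaster reasoned that trading weak pi bonding for two new single bonds would make the step fast and strongly exothermic. The forecaster expected a modest barrier above the complex of the two partners. It thought the quaternary centre forming at C8 and the ring fusion would raise that barrier somewhat. The forecaster concluded that such a step should have an early transition state, with both forming bonds long. It reasoned that the forming quaternary centre would push C3 away from C8. The forecaster expected the two forming distances to be close to each other, with C3-C8 marginally the shorter.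

Now we put the calculation on the board, and we begin with geometry, one forming bond at a time. The optimised saddle point has a C3-C8 distance of 2.31 Å at the transition state; the forecast of 2.30 Å for C3-C8 turned out 0.01 Å too short, which counts as a hit. We move across the ring to the nitrogen end of partner A, where we read an N4-C7 distance of 2.42 Å. The forecast of 2.33 Å for N4-C7 turned out 0.09 Å too short, which counts as a hit. For scale, let us write beside these the finished bonds, with a C3-C8 distance of 1.52 Å at the product end of the path and an N4-C7 distance of 1.47 Å.

A distance on its own leaves open how much bonding is present, so we turn to a second measure. The bond orders are of Wiberg's kind, in the IAO basis and the charges are IAO charges, at B3LYP-D3(BJ)/def2-SVP. At the saddle point the two new bonds stand at a bond order of 0.25 for C3-C8 at the transition state and a bond order of 0.22 for N4-C7. C3-C8 has made 25% of its change in bond order, and N4-C7 has made 22% of its change in bond order. The two forming bonds have made 24% of their change in bond order on average. The blind forecast that the transition state would be early holds: the saddle point is early.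

What about the bonds that the partners bring with them? In partner B the calculation has a bond order of 1.60 for C8-C7 at the transition state. Partner A contributes a bond order of 2.11 for C3-N2 and a bond order of 1.48 for N2-N4. The path has a single stage, and C3-C8 and N4-C7 are about equally far along at the transition state.

Let us look at the atoms that take part, starting with the carbon end of partner A. Here the path runs from C3 with a charge of -0.22 e at the reactant end of the path to C3 with a charge of -0.15 e at the transition state. At its nitrogen end we read N4 with a charge of -0.42 e at the reactant end of the path and then N4 with a charge of -0.36 e at the transition state.

How do the frontier orbitals of the two partners line up? The gap from the HOMO of partner A to the LUMO of partner B at B3LYP-D3(BJ)/def2-SVP, 6.9 eV, is larger than the gap from the HOMO of partner B to the LUMO of partner A at B3LYP-D3(BJ)/def2-SVP, 5.8 eV.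

That brings us to energies, and we fix the convention on the board first: here the level is ωB97M-V/def2-TZVP//B3LYP-D3(BJ)/def2-SVP in the gas phase, energies are told in free energy (harmonic, 1 atm) and a barrier is measured from the complex of the two partners, save where something else is named. What does each partner pay to reach its shape at the saddle point? The electronic distortion energy of partner B at B3LYP-D3(BJ)/def2-SVP in the gas phase, 5.5 kcal/mol, is smaller than that of partner A, 11.6 kcal/mol. On the other side of the ledger stands an electronic interaction energy of -12.6 kcal/mol between the two distorted partners at the transition state at B3LYP-D3(BJ)/def2-SVP in the gas phase.

Where does the path end? The calculation closes it with a reaction energy that comes to -52.0 kcal/mol between the minima at the two ends of the path, in free energy (harmonic, 1 atm) at ωB97M-V/def2-TZVP//B3LYP-D3(BJ)/def2-SVP in the gas phase.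

Last comes the climb itself. Counted from the separated partners, the calculation has a barrier that comes to 4.4 kcal/mol above the separated molecules, in electronic energy at B3LYP-D3(BJ)/def2-SVP in the gas phase. Counted from the complex, the step has a barrier that comes to 16.9 kcal/mol above the complex of the two partners, in free energy (harmonic, 1 atm) at ωB97M-V/def2-TZVP//B3LYP-D3(BJ)/def2-SVP in the gas phase. The blind forecast of 13.0 kcal/mol for the barrier in free energy (harmonic, 1 atm) above the complex of the two partners at ωB97M-V/def2-TZVP//B3LYP-D3(BJ)/def2-SVP in the gas phase turned out 3.9 kcal/mol too low.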